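Let's begin at the reactant end of the path, before any bond has started to change. You have two molecules in front of you, and this is the whole step as drawn: `COCc1ccc([C:8]#[N+:4][S-:9])cc1.Cl[C:3]#[CH:5]>>COCc1ccc(-[c:8]2[n:4][s:9][c:3](Cl)[cH:5]2)cc1`. As drawn, from left to right, this step is a 1,3-dipolar cycloaddition of a nitrile sulfide to an alkyne.

Take the partners one at a time. What is the left-hand molecule? It is a chain of three atoms, C8, N4 and S9, hung on a benzene ring. C8 is joined to N4 by a triple bond, N4 carries a formal plus charge, and S9, at the open end of the chain, carries a formal minus charge. What sits on these three atoms? C8 bears the benzene ring, and that ring holds a methoxymethyl group at the para position. N4 bears nothing beyond its two neighbours, and S9 bears nothing beyond N4.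

Now the right-hand molecule. It is chloroacetylene: two carbons, C3 and C5, joined by a triple bond, with chlorine on C3 and hydrogen on C5.

Which atoms meet? Read the labels across the arrow. C5, the carbon with the hydrogen, meets C8, and the new bond C8-C5 forms. C3, the carbon with the chlorine, meets S9, and the new bond S9-C3 forms. You have two bonds forming, one at each end of the three-atom chain. And what breaks? Nothing breaks outright. C8-N4 and C5-C3 stay as links between the same atoms, and each goes down in bond order, from the triple bond as drawn to a bond of the new ring.

Look at the product. It holds a five-membered ring of three carbons, one nitrogen and one sulfur, and the formal charges are gone. Walk round it: C8, N4, S9, C3, C5, and back to C8. C8 still bears the benzene ring with its methoxymethyl group, and its neighbours in the new ring are N4 and C5. C3 still bears the chlorine, and its neighbours are S9 and C5. C5 keeps its hydrogen and stands between C3 and C8.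

So where on this path does the saddle point lie?

A bond's progress is the share made of its change in Wiberg bond order from end to end of the path; the energies, electronic, in the gas phase, at B3LYP-D3(BJ)/def2-SVP, count from the complex of the two partners. The barrier comes to 13.9 kcal/mol, the reaction energy to -78.4 kcal/mol. The saddle point has C8-C5 at 2.32 Å (bond order 0.22) and S9-C3 at 2.75 Å (bond order 0.21). On the mean the two forming bonds have come 18% of their way at the saddle point; the 205 steps of its class computed alike show a median of 18%, eight of ten between 16% and 20%: this step lies inside that span. Halved at the median of their reaction energies, -75.4 kcal/mol, these steps show a median of 17% at the saddle points of the more downhill half and of 19% in the other half: in this class the bonds have come less far at the saddle points of the more downhill steps; this step is of the more downhill half. The 87 classes computed alike, cut in three by their median reaction energies: in the most downhill third (-107.9 kcal/mol to -31.5 kcal/mol) the classes' saddle points lie at a median of 27%, in the middle third at 39%, in the third at the uphill end (-9.5 kcal/mol to +39.7 kcal/mol) at 51%; this step's class, at -75.4 kcal/mol, is of the first third; for related steps textbooks know this direction, the more downhill the earlier the saddle point, as the Hammond postulate. In this step's class the bonds have come within 2 points of the class's median in eight of ten or more of the steps: so much to allow for on a next step of the class; less far the more downhill that next step is. B3LYP-D3(BJ)/def2-SVP puts this step's reaction energy too high: on the same geometries ωB97M-V/def2-TZVP gives -86.3 kcal/mol. At ωB97M-V/def2-TZVP the median reaction energy for this step's class would be about -83 kcal/mol in place of -75.4 kcal/mol.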